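What sits on the reacting atoms in `O=[N+]([O-])c1cccc(-[c:9]2[n:4][n:5][cH:7][n:10][n:8]2)c1.[CH:2]#[CH:11]>>O=[N+]([O-])c1cccc([C@@:9]23[N:4]=[N:5][C@@H:7]([N:10]=[N:8]2)[CH:11]=[CH:2]3)c1`? Ring carbon C9 carries the nitrophenyl group, while C7, across the six-membered ring, carries one hydrogen. Four nitrogens, N4, N5, N8 and N10, fill the other ring places, and C2 and C11 of the alkyne each carry one hydrogen. The new bonds C9-C2 and C7-C11 form, the triple bond C2-C11 becomes a double bond, and N4-N5 and N8-N10 rise to double bonds.

The step drawn here, read from left to right, is a Diels-Alder reaction of an azine with an alkyne.

How high should the climb be, and how much energy should the step release? The forecaster reasoned that the four ring nitrogens and the nitrophenyl group would make the ring electron-poor and ease the approach of the alkyne. It thought acetylene a poor partner, neither electron-rich nor activated. The forecaster expected a barrier above that of electron-rich alkenes but below that of an unassisted thermal reaction. The forecaster reasoned that two new carbon-carbon sigma bonds would outweigh the lost alkyne pi bond and the stabilisation of the ring. It expected the bicyclic product with its two azo linkages to take back part of that gain. The forecaster expected a downhill step all the same.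

What does the calculation say of the saddle point? The setting, unless another is named: electronic energy, ωB97M-V/def2-TZVP//B3LYP-D3(BJ)/def2-SVP, the gas phase, with a barrier measured from the separated molecules. The saddle point stands at a barrier of 17.2 kcal/mol above the separated molecules, in electronic energy at ωB97M-V/def2-TZVP//B3LYP-D3(BJ)/def2-SVP in the gas phase. The blind forecast of 24.0 kcal/mol for the barrier in electronic energy above the separated molecules at ωB97M-V/def2-TZVP//B3LYP-D3(BJ)/def2-SVP in the gas phase lies 6.8 kcal/mol over the calculated value.

What happens to that figure as the kind of energy changes? Zero-point energy is the vibrational energy that a molecule keeps even at absolute zero. Adding that term brings a barrier of 18.2 kcal/mol above the separated molecules, in electronic energy with zero-point energy at ωB97M-V/def2-TZVP//B3LYP-D3(BJ)/def2-SVP in the gas phase. Next stands a barrier of 17.1 kcal/mol above the separated molecules, in enthalpy at ωB97M-V/def2-TZVP//B3LYP-D3(BJ)/def2-SVP in the gas phase. Free energy then has a barrier of 28.8 kcal/mol above the separated molecules, in free energy (harmonic, 1 atm) at ωB97M-V/def2-TZVP//B3LYP-D3(BJ)/def2-SVP in the gas phase. The treatment of the low modes leaves a barrier of 29.0 kcal/mol above the separated molecules, in free energy (low modes after Grimme, 1 atm) at ωB97M-V/def2-TZVP//B3LYP-D3(BJ)/def2-SVP in the gas phase. A change of standard state brings a barrier of 26.9 kcal/mol above the separated molecules, in free energy (harmonic, 1 M) at ωB97M-V/def2-TZVP//B3LYP-D3(BJ)/def2-SVP in the gas phase, and with the treated low modes a barrier of 27.1 kcal/mol above the separated molecules, in free energy (low modes after Grimme, 1 M) at ωB97M-V/def2-TZVP//B3LYP-D3(BJ)/def2-SVP in the gas phase.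

From where is the climb counted? A second count gives a barrier of 21.1 kcal/mol above the complex of the two partners, in electronic energy at ωB97M-V/def2-TZVP//B3LYP-D3(BJ)/def2-SVP in the gas phase. The same zero carries a barrier of 26.0 kcal/mol above the complex of the two partners, in free energy (harmonic, 1 atm) at ωB97M-V/def2-TZVP//B3LYP-D3(BJ)/def2-SVP in the gas phase.

How far apart do the two zeros lie on the level used for the geometry? Counted from the complex of the two partners the barrier in electronic energy at B3LYP-D3(BJ)/def2-SVP in the gas phase is 5.0 kcal/mol higher than counted from the separated molecules. Keep basis-set superposition in mind: with a double-zeta basis, partners that sit close use each other's basis functions, so the complex and the saddle point both come out a few kcal/mol too low relative to the separated molecules.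

Where does the step lead? The path closes with a -34.8 kcal/mol reaction energy between the minima at the two ends of the path, in electronic energy at ωB97M-V/def2-TZVP//B3LYP-D3(BJ)/def2-SVP in the gas phase. The two sides show a -38.7 kcal/mol reaction energy between the separate, relaxed molecules of the two sides, in electronic energy at ωB97M-V/def2-TZVP//B3LYP-D3(BJ)/def2-SVP in the gas phase. The blind forecast of -24.0 kcal/mol for the reaction energy in electronic energy between the separate, relaxed molecules of the two sides at ωB97M-V/def2-TZVP//B3LYP-D3(BJ)/def2-SVP in the gas phase lies 14.7 kcal/mol over the calculated value.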